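The bond to be made in `CC(=O)/[CH:2]=[CH:9]/[CH2:6][S@@:8](C)=[O:7]>>CC(=O)[C@@H:2]([CH:9]=[CH2:6])[O:7][S:8]C` is C2-O7, and the bond to be broken is C6-S8. As drawn, from left to right, this step is a [2,3]-sigmatropic rearrangement of an allylic sulfoxide or selenoxide (the Mislow-Evans type).

What is the reactant? It is an open chain with no ring as drawn. An acetyl group stands on C2, and C2 is joined by a double bond to C9, with the trans arrangement as drawn. C9 carries the methylene carbon C6, and C6 is bonded to S8. S8 is the sulfoxide sulfur: it bears a methyl group and the oxygen O7, and it is a stereocentre as drawn.

What sits on the other reacting atoms? C2 and C9 each carry one hydrogen and C6 carries two, so the acetyl group on C2 and the methyl group on S8 are the only substituents at the two ends of the reacting chain.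

Which other bonds change? Three bonds between the reacting atoms change their order in the same step: C2-C9 drops to a single bond, C9-C6 rises to a double bond, and S8-O7 drops to a single bond. At the saddle point the reacting atoms C2, C9, C6, S8 and O7 form a ring of five atoms, and the acetyl group's carbonyl there is s-cis to the C2-C9 bond.

What is new in the product? It is a sulfenate ester, again an open chain. C2 is now a stereocentre bearing O7, a hydrogen, the acetyl group and a vinyl group made up of C9 and C6. S8 now bears the methyl group and O7, and it is no longer a stereocentre.

Barriers from the reactant at its lowest located minimum, in electronic energy, in the gas phase, on geometries optimised at B3LYP-D3(BJ)/def2-SVP.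

At B3LYP/def2-SVP this step's barrier is 13.0 kcal/mol, at B3LYP-D3(BJ)/def2-SVP 11.8 kcal/mol: a move by -1.2 kcal/mol. The class's own record, 114 steps computed alike: a median move of -0.8 kcal/mol, eight of ten from -1.5 kcal/mol to +0.1 kcal/mol: this step lies inside that span. A next step of this class computed alike: its barrier at B3LYP/def2-SVP plus the class's median, give or take 0.9 kcal/mol, is what to expect at B3LYP-D3(BJ)/def2-SVP: it held in eight of ten or more of these steps. For this step too the sum came within the allowance: 12.2 kcal/mol, 0.4 kcal/mol from its barrier at B3LYP-D3(BJ)/def2-SVP; without the median added the miss is 1.2 kcal/mol; this step is one of the 114 steps counted. With the geometries unchanged, a better level, ωB97M-V/def2-TZVP, gives this step a barrier of 25.9 kcal/mol.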